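The bonds to be made in `[H]/[N:1]=[CH:8]\C.C[C:7](N)=[O:5]>>C[C@@:7]1(N)[O:5][C@H:8](C)[NH:1]1` are C7-N1 and O5-C8, and the bonds that drop to a single bond are C7-O5 and C8-N1. The bonds that change in this step: a carbon-nitrogen bond forms, a carbon-oxygen bond forms, a carbon-nitrogen double bond becomes a single bond and a carbon-oxygen double bond becomes a single bond; the members of its class, steps that start from two molecules, drawn from a public data set and recomputed here, share this pattern. The class takes in which changing bonds share an atom and leaves out all else in a structure; in size the members go up to 9 non-hydrogen atoms. One molecule is an imine: N1 carries one hydrogen and is doubly bonded to C8, which carries a methyl group and one hydrogen. The other is acetamide, in which C7 carries a methyl group and an amino group and is doubly bonded to O5. Neither molecule bears a formal charge as drawn. Each new bond joins the two molecules: C7-N1 links the amide carbon to the imine nitrogen, and O5-C8 links the amide oxygen to the imine carbon. The product holds a four-membered ring of C7, O5, C8 and N1, in which oxygen and nitrogen stand opposite each other. C7 now bears the methyl group, the amino group and two ring bonds; C8 bears its methyl group, one hydrogen and two ring bonds; N1 bears one hydrogen, and O5 carries none. C7 and C8 are stereocentres, each drawn with a defined configuration. On geometries from B3LYP-D3(BJ)/def2-SVP throughout: electronic energies in the gas phase, with barriers from the separated molecules. This step's barrier reads 44.3 kcal/mol at M06-2X/def2-TZVP and 43.4 kcal/mol at ωB97M-V/def2-TZVP, a move by -0.9 kcal/mol. In its class, 88 steps computed alike, the same change comes to -1.5 kcal/mol in the median and to between -2.3 kcal/mol and -0.9 kcal/mol in eight of ten: this step lies at the upper edge of that span. For a next step computed alike expect the barrier at ωB97M-V/def2-TZVP within 0.8 kcal/mol of its barrier at M06-2X/def2-TZVP plus the class's median: it held in eight of ten or more of these steps. With nothing added this step's barriers at M06-2X/def2-TZVP and at ωB97M-V/def2-TZVP lie 0.9 kcal/mol apart; the class's median added gives a sum of 42.8 kcal/mol, 0.6 kcal/mol away: within the allowance. This step is one of the 88 steps counted.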